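`C[C:1]1(C)[C:3](=O)[O:9][C@@H:7]1CC#N`

Bonds C1-C3 and C7-O9 are the ones to watch in `C[C:1]1(C)[C:3](=O)[O:9][C@@H:7]1CC#N>>C[C:1](C)=[CH:7]CC#N.O=[C:3]=[O:9]`. As drawn, from left to right, this step is a loss of carbon dioxide from a beta-lactone ([2+2] cycloreversion to an alkene).

The reactant is a four-membered ring of C1, C3, O9 and C7. C3 is the carbonyl carbon of the lactone, with an exocyclic oxygen joined to it by a double bond, and O9 is the ring oxygen that links C3 to C7. C1 carries two methyl groups and no hydrogen. C7 carries one hydrogen and a methylene group that bears the cyano group, and it is the one stereocentre drawn in the reactant. C1-C3 breaks and C7-O9 breaks. C1-C7, a single bond in the ring, rises to a double bond, and this gives the product nitrile, in which C7 is no stereocentre. O9-C3 rises to a double bond, and C3 and O9 leave as carbon dioxide, with C3 bearing a double bond to each of its two oxygens.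

Nothing was optimised in a solvent model: the gas-phase geometries are kept, and the energy in such a model is computed on them as they are; every barrier is taken from the reactant at its lowest located minimum; one level serves throughout, B3LYP-D3(BJ)/def2-SVP, and the energies are electronic. This step has a barrier of 40.6 kcal/mol in the gas phase and one of 39.1 kcal/mol in a conductor-like polarizable continuum model of acetonitrile; that makes a shift of -1.5 kcal/mol. Taking the 172 counted steps of the class together, the same change of medium shifts the barrier by -4.1 kcal/mol in the median, and by -6.8 kcal/mol to -0.6 kcal/mol in eight of ten; this step belongs to those counted and lies within that span. For a further step that belongs to this class, the class's rule gives that step's barrier in the conductor-like model of acetonitrile as the one in the gas phase less 4.1 kcal/mol, plus or minus 3.5 kcal/mol, the farthest that the span runs from its median; the margin is on the shift alone, not on how true the continuum model is; with 3.5 kcal/mol of margin on 4.1 kcal/mol, eight cases of ten share the sign of the shift, while its size runs from -6.8 kcal/mol to -0.6 kcal/mol. Carried out on this step, the rule gives 40.6 kcal/mol less 4.1 kcal/mol, that is 36.5 kcal/mol; computed in the conductor-like model of acetonitrile, the barrier is 39.1 kcal/mol, a distance of 2.6 kcal/mol, inside the margin; had nothing been taken off, only 1.5 kcal/mol would lie between the two: this step is served better without the rule.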